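What has to be made and broken in `CO[c:7]1[cH:2][cH:5]c(=O)o[cH:9]1.c1csc([C:6]#[CH:1])c1>>CO[C:7]1=[CH:2][C@H:5]2C(=O)O[C@@H:9]1[CH:1]=[C:6]2c1cccs1`?

The step drawn here, read from left to right, is a Diels-Alder reaction of a 2-pyrone with an alkyne.

Two bonds form, C5-C6 and C9-C1, and no bond breaks outright. The other changes are changes of bond type: C5-C2 drops to a single bond, C7-C9 drops to a single bond, C2-C7 rises to a double bond, and C6-C1 goes from a triple to a double bond.

Now the partners. The pyrone `CO[c:7]1[cH:2][cH:5]c(=O)o[cH:9]1` is a six-membered lactone ring, and the carbons C5, C2, C7 and C9 make up its diene. C5 carries a hydrogen and is bonded to the carbonyl carbon. C9 carries a hydrogen and is bonded to the ring oxygen. C7, next to C9, carries the methoxy group, and C2 carries a hydrogen. The alkyne `[CH:1]#[C:6]c1cccs1` is terminal: C1 carries a hydrogen, and C6 carries a thiophene ring through the ring carbon next to sulfur.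

The product `CO[C:7]1=[CH:2][C@H:5]2C(=O)O[C@@H:9]1[CH:1]=[C:6]2c1cccs1` is bicyclic: a six-membered carbon ring of C5, C2, C7, C9, C1 and C6, with the carbonyl carbon and the ring oxygen bridging C5 and C9. C5 and C9 are the two bridgeheads, each drawn with a defined configuration. The methoxy group stands on the C2-C7 double bond and the thiophene ring on the C6-C1 double bond.

A solvent model enters by single points alone, on the geometries optimised in the gas phase; each barrier stands above the separated molecules; the barriers told here are electronic energies, all at B3LYP-D3(BJ)/def2-SVP. The barrier of this step is 14.0 kcal/mol in the gas phase, 14.3 kcal/mol in a conductor-like polarizable continuum model of toluene, a shift of +0.3 kcal/mol with the change of medium. Among the steps counted for the class, 389 in all, the same change of medium shifts the barrier by +0.7 kcal/mol in the median, and by +0.3 kcal/mol to +1.2 kcal/mol in eight of ten; this step belongs to those counted and lies at the lower edge of that span. As for a further step of this class, the barrier in the conductor-like model of toluene is estimated as the one in the gas phase plus 0.7 kcal/mol; that estimate has a margin of 0.5 kcal/mol, the span's greatest distance from the median; such a margin leaves the continuum model's own error aside; with 0.5 kcal/mol of margin on 0.7 kcal/mol, eight cases of ten share the sign of the shift, while its size runs from +0.3 kcal/mol to +1.2 kcal/mol. Carried out on this step, the rule gives 14.0 kcal/mol plus 0.7 kcal/mol, that is 14.7 kcal/mol, beside 14.3 kcal/mol computed in the conductor-like model of toluene, and that leaves 0.4 kcal/mol, inside the margin; the barrier in the gas phase, left as it is, lies 0.3 kcal/mol from the value computed in the conductor-like model of toluene: nearer than the rule's estimate. B3LYP-D3(BJ)/def2-SVP puts this step's gas-phase barrier too low: on the same geometries ωB97M-V/def2-TZVP gives 24.0 kcal/mol.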